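`O=[C:5]1[CH2:7][CH:6]=[CH:2][C@H:3](c2ccccn2)[O:8]1`

The reactant is a six-membered ring that holds one oxygen and a carbonyl group. Around the ring the atoms run in this order: O8, the carbonyl carbon C5, the methylene carbon C7, the alkene carbons C6 and C2, and C3, which closes back to O8. C5 carries the carbonyl oxygen and stands between O8 and C7. C3 holds one hydrogen and a pyridine ring, attached through the ring carbon next to the pyridine nitrogen. C7 holds two hydrogens and stands between the carbonyl carbon and the alkene.

The step as drawn: `O=[C:5]1[CH2:7][CH:6]=[CH:2][C@H:3](c2ccccn2)[O:8]1>>O=[C:5]=[O:8].c1ccc(/[CH:3]=[CH:2]/[CH:6]=[CH2:7])nc1`. As drawn, from left to right, this step is a retro-hetero-Diels-Alder loss of carbon dioxide from a 3,6-dihydro-2-pyranone to a diene.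

What changes can be read by comparing the two sides atom by atom. Two bonds break, C7-C5 and C3-O8. C5 and O8 leave with the carbonyl oxygen as carbon dioxide, and O8-C5 rises to a double bond. The four carbons C3, C2, C6 and C7 stay joined as a chain, with the pyridine ring on C3. In that chain C2-C3 rises to a double bond, C7-C6 rises to a double bond, and C6-C2 drops to a single bond.

How many stages should this take? The forecaster reasoned that the step would pass through a single transition state with no intermediate, and it expected the path to run as one continuous stage.

Would the two breaking bonds go at the same pace? The forecaster judged them unequal. It reasoned that charge or radical character developing at C3 would spread into the pyridine ring. The forecaster expected no comparable help for C7-C5 between a plain methylene carbon and the carbonyl carbon. The forecaster concluded that C3-O8 would change before C7-C5.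

How high should the barrier be, and where should its top lie? The forecaster argued that two bonds to break would push the barrier up and that the pyridine ring should hold it down. The forecaster pictured the carbon dioxide fragment still bent and partly bound at the saddle, so it expected the transition state to lie roughly midway.

Now the path itself. What follows is electronic energy at B3LYP-D3(BJ)/def2-SVP in the gas phase wherever nothing else is named, with each barrier counted from the minimum at the reactant end of the path. The charges are IAO charges and the bond orders are of Wiberg's kind, in the IAO basis.

The things to look at in the molecule are the lengths and bond orders of C7-C5 and C3-O8. At 2% of the stretch of the path in which the bonds change the electronic energy at B3LYP-D3(BJ)/def2-SVP in the gas phase is 10.5 kcal/mol above the minimum at the reactant end of the path, with C7-C5 at 1.52 Å (bond order 0.95), C3-O8 at 1.58 Å (0.84).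

Where does the transition state lie on the path? The transition state comes at 54% of the stretch of the path in which the bonds change. The same two bonds are the ones to read again at the top. At 54% of the stretch of the path in which the bonds change the electronic energy at B3LYP-D3(BJ)/def2-SVP in the gas phase is 33.0 kcal/mol above the minimum at the reactant end of the path, with C7-C5 at 1.72 Å (bond order 0.67), C3-O8 at 2.22 Å (0.26). The point at 54% of that stretch is not the path's end: its energy stands 37.4 kcal/mol above the minimum at the product end of the path. The calculation gives a -4.4 kcal/mol reaction energy in electronic energy between the minima at the two ends of the path at B3LYP-D3(BJ)/def2-SVP in the gas phase.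

The blind forecast that the transition state would be central holds: judged by how far the bond changes have come, the transition state is central.

Do the two breaking bonds change one after the other? At the transition state, C7-C5 is less advanced than C3-O8. C3-O8 reaches half of its change at 40% of the stretch of the path in which the bonds change, and C7-C5 reaches half of its change at 64% of that stretch. The blind forecast that C3-O8 would change before C7-C5 along the path holds: along the path C7-C5 lags behind C3-O8.

How high is the climb? It comes out as a 33.0 kcal/mol barrier in electronic energy above the minimum at the reactant end of the path at B3LYP-D3(BJ)/def2-SVP in the gas phase, and beside it stands a 40.3 kcal/mol barrier in electronic energy above the minimum at the reactant end of the path at ωB97M-V/def2-TZVP//B3LYP-D3(BJ)/def2-SVP in the gas phase. The blind forecast of 34.0 kcal/mol for the barrier in electronic energy above the minimum at the reactant end of the path at B3LYP-D3(BJ)/def2-SVP in the gas phase lies 1.0 kcal/mol over the calculated value and counts as a hit.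

For the shape of the path, the blind forecast that the path would run in one stage holds: along the path the bonds change in one stage.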